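Notes to self, starting with what sits on the reacting atoms as drawn in `[CH:4]#[N+:6][CH2-:1].N#Cc1cccc([C:3]#[CH:5])c1>>N#Cc1cccc([C:3]2=[CH:5][CH:4]=[N:6][CH2:1]2)c1`. The step drawn here, read from left to right, is a 1,3-dipolar cycloaddition of a nitrile ylide to an alkyne. The ylide `[CH:4]#[N+:6][CH2-:1]` carries nothing but hydrogens: C4 bears one hydrogen, C1 bears two hydrogens and the formal negative charge, and N6, between them, bears the formal positive charge. The alkyne `[CH:5]#[C:3]c1cccc(C#N)c1` is a benzene ring with an ethynyl group and a cyano group in meta positions. C5 is the terminal alkyne carbon and bears one hydrogen; C3 is the inner alkyne carbon and bears the aryl ring. Two bonds form: C4-C5 joins the ylide's one-hydrogen end to the terminal alkyne carbon, and C1-C3 joins the methylene end to the aryl-bearing carbon. C5-C3, a triple bond in the alkyne, is a double bond in the product. The product `N#Cc1cccc([C:3]2=[CH:5][CH:4]=[N:6][CH2:1]2)c1` holds a new five-membered ring of four carbons and one nitrogen. Its formal charges are gone: N6 is a neutral ring nitrogen with a double bond to C4, and C1 is a methylene linking N6 to C3. The geometries come from B3LYP-D3(BJ)/def2-SVP; the barriers, electronic energies in the gas phase, count from the separated molecules. 10.3 kcal/mol at B3LYP/def2-SVP, 4.6 kcal/mol at B3LYP-D3(BJ)/def2-SVP: this step's barrier moves by -5.7 kcal/mol between the two. In its class, 143 steps computed alike, the same change comes to -6.3 kcal/mol in the median and to between -9.1 kcal/mol and -5.2 kcal/mol in eight of ten: this step lies inside that span. For a next step computed alike expect the barrier at B3LYP-D3(BJ)/def2-SVP within 2.8 kcal/mol of its barrier at B3LYP/def2-SVP plus the class's median: the sum lay that near in eight of ten or more of the steps counted. Taken as it is, this step's barrier at B3LYP/def2-SVP misses the one at B3LYP-D3(BJ)/def2-SVP by 5.7 kcal/mol; with the median added the sum reads 4.0 kcal/mol and misses by 0.6 kcal/mol: within the allowance. The 143 steps counted include this step.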